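`C=CC(=O)[CH:4]([CH:12]=C)[NH2:9]>>C=CC(=O)[C-:4]=[NH2+:9].C=[CH2:12]` is the first reaction, and `[H]/N=[C:5](/C)[CH:7](N)[CH2:10][NH2:2]>>N[CH:7]=[CH2:10].[H]/N=[C:5](/C)[NH2:2]` is the second. Between the amino vinyl ketone that sheds ethene and the imine-bearing diamine that falls apart into two smaller molecules, how do the two barriers stand in electronic energy, and how do they stand in free energy?

Take the ketone in the first drawing and read it the way you read any substrate. Going along the chain, there is a vinyl group, then the carbonyl, then C4, and C4 is the busy carbon. It carries four different things: the carbonyl, one hydrogen, H4, an amino group on N9, and a second vinyl group joined through C12. That makes six carbons, one oxygen and one nitrogen, with two carbon-carbon double bonds and nine bonds to hydrogen. The vinyl group on the other side of the carbonyl and the carbonyl itself stand unchanged on both sides of the arrow.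

All the work is done around C4. C4-H4 breaks. H4 goes over to C12, and C12-H4 forms. C4-C12 breaks in the same step, and C12 leaves with its methylene partner and H4 as ethene. C4-N9 rises to a double bond. Three of the four named atoms, C4, H4 and C12, form a ring at the transition state, and C4-N9 lies outside that ring.

At the end you hold two things that were not there at the start. One is free ethene. The other is a four-carbon fragment in which C4 bears just the carbonyl and N9, drawn with a formal negative charge on C4, a formal positive charge on N9 and a double bond between them. N9 keeps its two hydrogens.

Now the imine in the second drawing. Its chain starts at a methyl group on C5, and C5 is the imine carbon, double bonded to an unlabelled nitrogen that bears one hydrogen. Next along is C7, with one hydrogen and an unlabelled amino group. The chain ends at C10, a methylene carbon that carries a second amino group through N2. That makes four carbons and three nitrogens, with eleven bonds to hydrogen and one double bond in the whole molecule.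

Here the work is done by C5, C7, C10 and N2, which form a ring of four atoms at the transition state. C5-N2 forms, and N2 ends up on the imine carbon. C7-C5 breaks, and C10-N2 breaks. C7-C10 rises to a double bond.

At the end the imine has become two molecules. One is an aminoethene, C7 and C10 joined by the double bond, with the amino group still on C7. The other holds C5 with its methyl group, its imine nitrogen and now N2: one carbon with two nitrogens on it, an amidine. Every hydrogen in the drawing stays on the atom that held it at the start.

Side by side, the two drawings keep the same books. In each, one bond forms, two bonds break and one bond rises to a double bond, and in each a single neutral molecule ends as two. Both reactions also cut a carbon-carbon bond. Much else separates them. The atom that changes its partner is a hydrogen in the ketone and a nitrogen in the imine. The bond that forms joins carbon to hydrogen in the ketone and carbon to nitrogen in the imine. The new double bond runs between carbon and nitrogen in the ketone and between two carbons in the imine. The ketone carries a carbonyl and two vinyl groups, and the imine carries three nitrogens. Formal charges appear in the ketone's fragment and in neither of the imine's products. The ring at the transition state counts three atoms in the ketone and four in the imine, where every reacting atom lies in it.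

Counting what moves in each drawing, in the first reaction a hydrogen is among the atoms whose bonds form or break, in the second reaction none is; both start from one molecule and end as more than one.

All barriers here stand at ωB97M-V/def2-TZVP on geometries from B3LYP-D3(BJ)/def2-SVP in the gas phase; each barrier is counted from the minimum at the reactant end of the path. A frequency calculation at B3LYP-D3(BJ)/def2-SVP gives the zero-point and thermal terms; the temperature is 298.15 K. The first reaction's barrier in kcal/mol: electronic energy 73.3; with zero-point energy 68.8; enthalpy 69.0; free energy (harmonic, 1 atm) 69.0; free energy (low modes after Grimme, 1 M) 68.6. For the second reaction, in kcal/mol: 74.0 in electronic energy, 71.3 with zero-point energy, 71.0 as an enthalpy, 72.0 as a free energy (harmonic, 1 atm), 71.8 as a free energy (low modes after Grimme, 1 M). From 1 atm to 1 M neither free-energy barrier moves: in each reaction one species becomes one saddle point. The low modes' treatment after Grimme moves the first reaction's barrier by about -0.3 and the second's by about -0.2 kcal/mol in the last step, apart from the standard state.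

In electronic energy the two barriers lie within 1.0 kcal/mol of each other; in free energy (low modes after Grimme, 1 M) the second reaction's is the higher by 3.2 kcal/mol. Step by step, the first reaction's barrier less the second's changes by -1.8 with zero-point energy, by +0.5 on the way to enthalpy, by -1.0 on the way to free energy and by -0.2 kcal/mol in the last step: together -2.5 kcal/mol, from -0.7 kcal/mol in electronic energy to -3.2 kcal/mol in free energy (low modes after Grimme, 1 M); a plus raises the first reaction's barrier against the second's. Of the four steps zero-point energy moves the gap most; that step leads in 81 of every 100 pairs of this kind computed alike in which one step leads at all. With zero-point energy the first reaction's barrier changes by -4.5 and the second reaction's by -2.7 kcal/mol: the lower step, by 1.8 kcal/mol, is the first reaction's.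

C4-H4 sits on the carbon that carries the amino group, the carbonyl and the vinyl group, and it is the one hydrogen on that carbon in the ketone as drawn. Above 2,500 cm-1 the first reaction has nine modes in the reactant and eight at the saddle point, the second eleven and eleven; in both the first count equals the number of bonds to hydrogen atoms; C4-H4, the one bond to hydrogen that breaks in the first reaction, stands beside one such mode that is missing at its saddle point; the second reaction has no bond to hydrogen that breaks and keeps every such mode. Set beside everything else in the two molecules, the modes above 2,500 cm-1 move the first reaction's barrier by -4.3 and the second's by +0.2 kcal/mol: the first reaction's part is the lower by 4.5 kcal/mol; all other modes together move the first's by -0.2 and the second's by -2.9 kcal/mol. The first reaction of our pair shifts a hydrogen from one carbon to another, and the zero-point step is the lower where a hydrogen is among the atoms whose bonds form or break, as in 82 of 100 pairs of this kind. The modes above 2,500 cm-1 are the stretches of the bonds to hydrogen; in the first reaction the hydrogen whose bond breaks has no such stretch at the saddle point, and that stretch's zero-point energy comes off the barrier; all other modes together take back 2.7 kcal/mol of the 4.5 kcal/mol that the modes above 2,500 cm-1 put between the two barriers.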